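On seeing `C/[NH+:2]=[C-:6]/[CH2:8][C:4](=O)O` the forecaster thought of an amino-stabilised carbene. C6 is drawn with a negative charge and sits next to N2, which is drawn with a positive charge. The forecaster reasoned that a centre of this kind would help itself by pulling a neighbouring group across the adjacent single bond. The group in question is the carboxyl group, whose carbon is C4. In the reactant C4 hangs on the methylene carbon C8, and in the product `[CH2:8]=[C:6]([NH:2]C)[C:4](=O)O` it hangs on C6. The bond C4-C6 forms and the bond C4-C8 breaks, and the three carbons C4, C6 and C8 make up a ring of three atoms at the transition state. With labels the whole step reads `C/[NH+:2]=[C-:6]/[CH2:8][C:4](=O)O>>C[NH:2][C:6]([C:4](=O)O)=[CH2:8]`.

The forecaster expected the product to lie a long way below the reactant, since it judged the neutral enamine acid to be the more stable molecule. It reasoned that the carboxyl carbon would attract the lone pair on C6, so that the new bond could start while the old bond should still be only a little stretched. The forecaster pictured a bridged arrangement on the way across. The forecaster argued that a high-energy starting point and a low-lying product should bring the saddle point early on the path. The contact from C4 to C6 was expected to be still long there, and the bond from C4 to C8 was expected to be stretched only somewhat beyond an ordinary single bond.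

On the height of the hill the forecaster reasoned in two directions. It thought that the amino group would tame the carbene, so the shift should cost something. It also argued that acyl groups would migrate readily toward such a carbon and that the large release of energy should make the climb easier. The forecaster concluded that the barrier should be a moderate one.

Now to the calculation, geometry to begin with. The old bond starts with C4-C8 measuring 1.51 Å at the reactant end of the path. At the saddle point the optimised structure has C4-C8 measuring 1.69 Å at the transition state. On this breaking bond, the forecast of 1.75 Å for C4-C8 came out 0.06 Å too long, which counts as a hit. The new bond is the other side of the small ring, and the same structure shows C4-C6 measuring 1.69 Å. The forecast of 2.05 Å for C4-C6 came out 0.36 Å too long. When the shift is over, the path ends with C4-C6 measuring 1.50 Å at the product end of the path. The vibration that carries the molecule over the top has a single imaginary frequency of 507i cm-1.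

How far have the two bonds come at that point? A word on terms is needed here: by bond order is meant the Wiberg bond order in the IAO basis, by charge the IAO charge, at B3LYP-D3(BJ)/def2-SVP. The migrating carbon is tied to both neighbours, with a C4-C6 bond order of 0.61 at the transition state and a C4-C8 bond order of 0.63. Counted as progress, C4-C6 has made 61% of its change in bond order, while C4-C8 has made 36% of its change in bond order. The calculation also finds that on average the two forming and breaking bonds stand at 48% of their change in bond order. As to where the saddle point lies on the path, the blind forecast that the transition state would be early does not hold: the transition state is central.

What remains is the energy. The convention for it is this: barriers are counted from the minimum at the reactant end of the path; unless something else is named they are given in electronic energy, in the gas phase, at ωB97M-V/def2-TZVP//B3LYP-D3(BJ)/def2-SVP. The two ends of the path are separated by a reaction energy of -24.1 kcal/mol in electronic energy between the minima at the two ends of the path at ωB97M-V/def2-TZVP//B3LYP-D3(BJ)/def2-SVP in the gas phase. For the climb itself three methods were tried on the same geometries, and the barrier in electronic energy above the minimum at the reactant end of the path in the gas phase, always with the saddle point and the minima on both sides as optimised at B3LYP-D3(BJ)/def2-SVP, comes to 29.0 kcal/mol at B3LYP-D3(BJ)/def2-SVP, 29.7 kcal/mol at M06-2X/def2-TZVP and 31.7 kcal/mol at ωB97M-V/def2-TZVP. Against that last figure, the blind forecast of 17.0 kcal/mol for the barrier in electronic energy above the minimum at the reactant end of the path at ωB97M-V/def2-TZVP//B3LYP-D3(BJ)/def2-SVP in the gas phase came out 14.7 kcal/mol too low.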